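Start with the open chain, `C[C:3](C)=[CH:8]/[C:1](N)=[CH:5]\N`. It is a four-carbon chain of alternating double and single bonds. C3 is one end and bears two methyl groups. C8 comes next and bears only a hydrogen. C1 bears an amino group. C5 is the other end and bears a second amino group and a hydrogen. So one terminus carries two carbon groups and the other carries a nitrogen, and a further nitrogen sits on an inner carbon.

The product is `C[C:3]1(C)[CH:8]=[C:1](N)[C@@H:5]1N`, a ring of four carbons. The two ends of the chain are now joined: C3-C5 forms. Inside the ring the double bonds have moved. C3-C8 drops to a single bond. C1-C5 drops to a single bond. C1-C8 rises to a double bond. The two methyl groups still stand on C3, now a ring carbon with four single bonds, and C5 has become a stereocentre with its amino group. No atom leaves and none arrives, and the reacting atoms form a ring of four in the transition state.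

That leaves the questions a drawing cannot settle. How high is the climb to the ring? Where on the way does the top lie? Do the four bonds change in one go or in separate phases? How close are C3 and C5 at a point on the way up, and at a point on the way down?

Two conventions are needed to read the numbers. On the energies, what follows is electronic energy at B3LYP-D3(BJ)/def2-SVP in the gas phase wherever nothing else is named, with each barrier counted from the minimum at the reactant end of the path. On the bonding, by bond order is meant the Wiberg bond order in the IAO basis, by charge the IAO charge.

The thing to watch throughout is the gap between the two chain ends, C3 with its methyl groups and C5 with its amino group. On the reactant side of the top the calculation gives this situation: 24% into the stretch of the path in which the bonds change, the electronic energy at B3LYP-D3(BJ)/def2-SVP in the gas phase stands at 40.6 kcal/mol above the minimum at the reactant end of the path; C3-C5 is 2.51 Å long (bond order 0.22).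

Next comes the location of the summit. According to the calculation, the transition state lies at 47% of the stretch of the path in which the bonds change. In terms of the bonding, judged by how far the bond changes have come, the transition state is central. For the new bond itself, the calculation finds that C3-C5 is half changed at 51% of the stretch of the path in which the bonds change. On the matter of phases, along the path the bonds change in one stage.

Beyond the summit the same two carbons are again the place to look, now on the product side. There the calculation finds that 74% into the stretch of the path in which the bonds change, the electronic energy at B3LYP-D3(BJ)/def2-SVP in the gas phase stands at 38.4 kcal/mol above the minimum at the reactant end of the path; C3-C5 is 2.02 Å long (bond order 0.71).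

What remains is the height of the summit, the number that matters to anyone who wants to make this ring by simple closure of the chain. The calculation gives a barrier of 45.9 kcal/mol in electronic energy above the minimum at the reactant end of the path at B3LYP-D3(BJ)/def2-SVP in the gas phase. With the energy taken again on the same geometries, it gives a barrier of 49.0 kcal/mol in electronic energy above the minimum at the reactant end of the path at ωB97M-V/def2-TZVP//B3LYP-D3(BJ)/def2-SVP in the gas phase.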